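How high is the barrier of this step, and what exactly am I quoting when I give "the barrier"?

Start with the drawing, before any energy: `CC[N+:9](=[CH2:7])[O-:6].C[C:8]#[C:2]c1ncco1>>CC[N:9]1[CH2:7][C:2](c2ncco2)=[C:8](C)[O:6]1`. On the left partner, N9 carries an ethyl group, bears a formal positive charge and is bonded to O6, which bears a formal negative charge. The other neighbour of N9 is C7, a methylene end with two hydrogens. On the alkyne, C8 carries a methyl group and C2 carries the oxazolyl ring. In the product, C7 is bonded to C2 and O6 is bonded to C8, so two bonds form and close a five-membered ring of N9, C7, C2, C8 and O6. C7-N9 drops to a single bond, and a double bond remains between C2 and C8.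

As drawn, from left to right, this step is a 1,3-dipolar cycloaddition of a nitrone to an alkyne.

Now think about what one would expect from these structures alone. The forecaster reasoned that the nitrone was a small and fairly reactive partner. It judged a triple bond a somewhat less willing partner than an alkene. The methyl group on C8 should add some cost. The forecaster concluded that the barrier would sit slightly above the lowest values for nitrone additions. For the energy of the whole step, the forecaster reasoned that two new sigma bonds and a conjugated ring alkene would replace a triple bond and a weak nitrone pi system. It expected a strongly downhill step, beyond what an addition to an alkene would release. It thought that lost conjugation between the ring and the alkyne should temper this a little, but that premise is mistaken, since the oxazolyl ring stays conjugated with the double bond that remains between C2 and C8.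

Now we need a convention, because one saddle point can carry several correct numbers. What follows is electronic energy at ωB97M-V/def2-TZVP on geometries from B3LYP-D3(BJ)/def2-SVP in the gas phase wherever nothing else is named, with each barrier counted from the complex of the two partners. For this saddle point, the calculation gives a 16.7 kcal/mol barrier in electronic energy above the complex of the two partners at ωB97M-V/def2-TZVP//B3LYP-D3(BJ)/def2-SVP in the gas phase. The blind forecast of 20.0 kcal/mol for the barrier in electronic energy above the complex of the two partners at ωB97M-V/def2-TZVP//B3LYP-D3(BJ)/def2-SVP in the gas phase lies 3.3 kcal/mol over the calculated value.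

Next, keep the structures fixed and change only the method. With the saddle point and the minima on both sides kept as optimised at B3LYP-D3(BJ)/def2-SVP, the barrier in electronic energy above the complex of the two partners in the gas phase comes to 15.3 kcal/mol at B3LYP-D3(BJ)/def2-SVP, 14.5 kcal/mol at B3LYP-D3(BJ)/6-31G(d), 16.8 kcal/mol at B3LYP-D3(BJ)/def2-TZVP, 19.2 kcal/mol at ωB97X-D/def2-TZVP and 16.7 kcal/mol at ωB97M-V/def2-TZVP. Each of these can also be set against the method that produced the geometries. Set against B3LYP-D3(BJ)/def2-SVP, B3LYP-D3(BJ)/6-31G(d)//B3LYP-D3(BJ)/def2-SVP moves the barrier, counted from the complex of the two partners, by 0.8 kcal/mol, which counts as about the same, both in electronic energy in the gas phase. Next, set against B3LYP-D3(BJ)/def2-SVP, B3LYP-D3(BJ)/def2-TZVP//B3LYP-D3(BJ)/def2-SVP raises the barrier, counted from the complex of the two partners, by 1.5 kcal/mol, both in electronic energy in the gas phase. Finally, set against B3LYP-D3(BJ)/def2-SVP, ωB97X-D/def2-TZVP//B3LYP-D3(BJ)/def2-SVP raises the barrier, counted from the complex of the two partners, by 3.9 kcal/mol, both in electronic energy in the gas phase.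

The path ends at the product, `CCN1CC(c2ncco2)=C(C)O1`. The calculation shows a reaction energy in electronic energy between the minima at the two ends of the path at B3LYP-D3(BJ)/def2-SVP in the gas phase that comes to -44.1 kcal/mol. The step also has a reaction energy in electronic energy between the minima at the two ends of the path at ωB97M-V/def2-TZVP//B3LYP-D3(BJ)/def2-SVP in the gas phase that comes to -47.8 kcal/mol. The blind forecast of -40.0 kcal/mol for the reaction energy in electronic energy between the minima at the two ends of the path at ωB97M-V/def2-TZVP//B3LYP-D3(BJ)/def2-SVP in the gas phase lies 7.8 kcal/mol over the calculated value.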